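On seeing `CCC(=O)[C:9]#[N+:4][S-:2].COC(=O)[C:7]#[C:8]C(F)(F)F>>CCC(=O)[c:9]1[n:4][s:2][c:8](C(F)(F)F)[c:7]1C(=O)OC`, the forecaster thought first of the five-membered ring on the right and of the large stabilization it should bring. As drawn, from left to right, this step is a 1,3-dipolar cycloaddition of a nitrile sulfide to an alkyne. Partner A is `CCC(=O)[C:9]#[N+:4][S-:2]`, which bears S2, N4 and C9, and partner B is `COC(=O)[C:7]#[C:8]C(F)(F)F`, which bears C7 and C8.

Reading the drawing, C9 starts in a triple bond to N4, and C7 starts in a triple bond to C8. S2 and C9 are the two ends of the three-atom chain of partner A, and each end has a carbon of partner B to reach. C9-C7 forms at one end, S2-C8 forms at the other, and the ring closes through these two new bonds. The ester group stands on C7 and the trifluoromethyl group on C8, while C9 carries an acyl group.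

The forecaster reasoned that the ester and trifluoromethyl groups should make the alkyne strongly electron-poor. It expected partner A to be a short-lived, high-energy species. The forecaster concluded that the addition should be easy and that the transition state should lie early. It also reasoned that a sulfur-carbon bond should be longer by nature than a carbon-carbon bond. Both contacts were expected to stay long at the transition state, and the sulfur contact was expected to sit slightly beyond the carbon contact.

Now the energies, where what follows is electronic energy at ωB97M-V/def2-TZVP on geometries from B3LYP-D3(BJ)/def2-SVP in the gas phase wherever nothing else is named, with each barrier counted from the separated molecules. For the climb from the two partners to the saddle point, the calculation gives a barrier in electronic energy above the separated molecules at ωB97M-V/def2-TZVP//B3LYP-D3(BJ)/def2-SVP in the gas phase that comes to 2.3 kcal/mol. The blind forecast of 9.0 kcal/mol for the barrier in electronic energy above the separated molecules at ωB97M-V/def2-TZVP//B3LYP-D3(BJ)/def2-SVP in the gas phase lies 6.7 kcal/mol over the calculated value. Past the saddle point comes the product, with a reaction energy of -97.0 kcal/mol in electronic energy between the separate, relaxed molecules of the two sides at ωB97M-V/def2-TZVP//B3LYP-D3(BJ)/def2-SVP in the gas phase.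

What does it cost each partner to take its place at the saddle point? The electronic distortion energy of partner B at B3LYP-D3(BJ)/def2-SVP in the gas phase, 8.0 kcal/mol, is smaller than that of partner A, 9.5 kcal/mol. Set against that stands an electronic interaction energy of -18.5 kcal/mol between the two distorted partners at the transition state at B3LYP-D3(BJ)/def2-SVP in the gas phase. On the orbital side, the computed values include the HOMO of partner A at -6.5 eV at B3LYP-D3(BJ)/def2-SVP and the LUMO of partner B at -2.1 eV at B3LYP-D3(BJ)/def2-SVP. The gap from the HOMO of partner A to the LUMO of partner B at B3LYP-D3(BJ)/def2-SVP, 4.4 eV, is smaller than the gap from the HOMO of partner B to the LUMO of partner A at B3LYP-D3(BJ)/def2-SVP, 5.7 eV.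

Next, the geometry. The path ends with a C9-C7 distance of 1.44 Å at the product end of the path and an S2-C8 distance of 1.73 Å. The optimised saddle point has a C9-C7 distance of 2.41 Å at the transition state. The forecast of 2.30 Å for C9-C7 is 0.11 Å shorter than the calculated value and counts as a hit. The sulfur contact comes in with an S2-C8 distance of 2.68 Å. The forecast of 2.38 Å for S2-C8 is 0.30 Å shorter than the calculated value.

Turning to how the bonds stand at the saddle point, the bond orders are of Wiberg's kind, in the IAO basis and the charges are IAO charges, at B3LYP-D3(BJ)/def2-SVP. The two new contacts show a bond order of 0.18 for C9-C7 at the transition state and a bond order of 0.21 for S2-C8. The two triple bonds of the drawing stand at a bond order of 2.18 for C9-N4 and a bond order of 2.54 for C7-C8. Charge has also moved between the molecules: partner A has given up 0.13 e of charge at the transition state, and partner B has taken up 0.13 e of charge at the transition state.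

In terms of progress, C9-C7 stands at 15% of its change in bond order at the transition state, and S2-C8 stands at 18% of its change in bond order. At the transition state, S2-C8 and C9-C7 are about equally far along, with a synchronicity of 0.90 at the transition state. The two forming bonds have made 16% of their change in bond order on average at the transition state. Along the path the bonds change in one stage. On where the saddle point lies along the path, the blind forecast that the transition state would be early holds: the saddle point is early.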